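The question is how high the barrier of the step `C/[N+:3]([CH2-:6])=[CH:8]/C.CCCC[C:1]#[CH:9]>>CCCC[C:1]1=[CH:9][C@@H:8](C)[N:3](C)[CH2:6]1` stands and what its transition state looks like. The forecaster reasoned that the negative charge of the molecule on the left would spread over C6 and C8 through the positive N3. It judged that this unstabilized species would react readily.

The step drawn here, read from left to right, is a 1,3-dipolar cycloaddition of an azomethine ylide to an alkyne. Partner A is `[CH2-:6]/[N+:3](C)=[CH:8]\C`, which bears N3, C6 and C8, and partner B is `[CH:9]#[C:1]CCCC`, which bears C1 and C9. C6 carries the formal negative charge and N3 the formal positive charge. C8 bears a methyl group and N3 bears another, while C6 is a plain methylene end. C1 bears the butyl chain, and C9 is the terminal carbon of the alkyne. Two bonds form, C8-C9 and C6-C1, and they close a five-membered ring of C1, C9, C8, N3 and C6. C8-N3 drops to a single bond. The triple bond between C1 and C9 ends as the double bond of the ring.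

The forecaster argued that a lone butyl group would leave the alkyne unactivated. It reasoned that the barrier would be set mainly by the distortion needed to bend the two molecules toward each other. The forecaster inferred its figure for the barrier from these two points. Making two new single bonds at the cost of one bond of the alkyne should release a great deal of energy, and that release should push the transition state toward the reactant side. The forecaster pictured a ring still open and an alkyne that had only begun to bend. It concluded that the transition state would be early.

The two new bonds were expected to differ. The forecaster reasoned that the methyl group on C8 would raise the electron density and the orbital coefficient at that carbon (probably a mistake, since the methyl tends to shift both toward the far end, C6). The terminal C9 should carry the larger coefficient of the empty orbital and should be the more accessible end of the alkyne. The forecaster inferred that C8-C9 would run ahead and be noticeably shorter at the transition state. C1 should be the less receptive carbon, so C6-C1 should lag and stay the longer of the two.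

Now to the calculation. What follows is electronic energy at ωB97M-V/def2-TZVP on geometries from B3LYP-D3(BJ)/def2-SVP in the gas phase, with each barrier counted from the separated molecules, wherever nothing else is named. For the step as a whole the calculation gives a -84.6 kcal/mol reaction energy between the separate, relaxed molecules of the two sides, in electronic energy at ωB97M-V/def2-TZVP//B3LYP-D3(BJ)/def2-SVP in the gas phase. How high is the climb to the saddle point? On the geometries optimised at B3LYP-D3(BJ)/def2-SVP, the saddle point's and those of the minima on both sides, the barrier in electronic energy above the separated molecules in the gas phase comes to 2.2 kcal/mol at M06-2X/6-311+G(d,p), 4.6 kcal/mol at ωB97X-D/def2-TZVP and 2.9 kcal/mol at ωB97M-V/def2-TZVP. The blind forecast of 15.0 kcal/mol for the barrier in electronic energy above the separated molecules at ωB97M-V/def2-TZVP//B3LYP-D3(BJ)/def2-SVP in the gas phase was 12.1 kcal/mol too high.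

Two energies describe the saddle point from the side of the partners. The electronic distortion energy of partner A at B3LYP-D3(BJ)/def2-SVP in the gas phase, 6.8 kcal/mol, and that of partner B, 7.2 kcal/mol, are about the same. Set against these costs is an electronic interaction energy of -13.6 kcal/mol between the two distorted partners at the transition state at B3LYP-D3(BJ)/def2-SVP in the gas phase.

Next come the two new bonds in the optimised saddle point, which has C8-C9 at 2.48 Å at the transition state. The forecast of 2.25 Å for C8-C9 was 0.23 Å too short. The second new bond appears with C6-C1 at 2.48 Å. The forecast of 2.45 Å for C6-C1 was 0.03 Å too short, which counts as a hit. The finished ring has C8-C9 at 1.51 Å at the product end of the path and C6-C1 at 1.51 Å.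

How far has the change gone at the saddle point? Charges are IAO charges and bond orders are Wiberg bond orders in the IAO basis, at B3LYP-D3(BJ)/def2-SVP. The new bonds show a C8-C9 bond order of 0.22 at the transition state and a C6-C1 bond order of 0.22. Beside them stand a C8-N3 bond order of 1.33, a C6-N3 bond order of 1.32 and a C9-C1 bond order of 2.62. Across the gap between the molecules, partner A has given up 0.14 e of charge at the transition state, and partner B has taken up 0.14 e of charge at the transition state. The path has a single stage, and along the path C6-C1 and C8-C9 change together. The two forming bonds have made 21% of their change in bond order on average at the transition state. The blind forecast that the transition state would be early holds: the saddle point is early.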